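The step `CO[C:2](=O)[C@@:8]1(C)[CH:3]=[CH:1][C:4](C(F)F)=[CH:9]1>>CO[C:2](=O)[C@H:9]1[C:8](C)=[CH:3][CH:1]=[C:4]1C(F)F` starts from a ring in which C8 bears a methyl group and the ester carbon C2, while the neighbouring ring carbon C9 bears one hydrogen and C4 bears the difluoromethyl group. C2-C9 forms and C2-C8 breaks. C8-C3 rises to a double bond, C4-C1 rises to a double bond, C9-C4 drops to a single bond and C1-C3 drops to a single bond. As drawn, from left to right, this step is a [1,5]-sigmatropic shift of an acyl group around a cyclopentadiene ring.

The forecaster reasoned that C2 would bridge C8 and C9 over the ring edge. The forecaster argued that the empty carbonyl orbital at C2 would accept electron density from the diene in that bridged arrangement. The barrier should therefore lie under that of a methyl or hydrogen shift in the same ring. The difluoromethyl group on C4 was thought to raise it marginally through its inductive pull. The forecaster judged that effect weaker than the intrinsic ease of the migration. For the energy of the step, the forecaster reasoned that the product would gain by moving the ester from the quaternary C8 onto a carbon bearing a hydrogen. The methyl group on the doubly bonded C8 should stabilise the diene. The forecaster assumed that the ester would stay unconjugated in both isomers. The forecaster concluded that the product would lie below the reactant.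

How high is the climb to the saddle point? For the numbers that answer this, unless the sentence names something else, read every energy as electronic energy at ωB97M-V/def2-TZVP on geometries from B3LYP-D3(BJ)/def2-SVP in the gas phase and every barrier as measured from the reactant at its lowest located minimum. The calculation finds a barrier that comes to 30.0 kcal/mol in electronic energy above the reactant at its lowest located minimum at ωB97M-V/def2-TZVP//B3LYP-D3(BJ)/def2-SVP in the gas phase. The blind forecast of 27.0 kcal/mol for the barrier in electronic energy above the reactant at its lowest located minimum at ωB97M-V/def2-TZVP//B3LYP-D3(BJ)/def2-SVP in the gas phase proved 3.0 kcal/mol too low.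

Other levels can be applied to the same geometries. The barrier in electronic energy above the reactant at its lowest located minimum in the gas phase, always with the saddle point and the minima on both sides as optimised at B3LYP-D3(BJ)/def2-SVP, comes to 27.7 kcal/mol at B3LYP-D3(BJ)/def2-SVP, 27.9 kcal/mol at B3LYP/6-31G(d), 28.7 kcal/mol at M06-2X/6-311+G(d,p), 29.2 kcal/mol at ωB97X-D/def2-SVP and 30.0 kcal/mol at ωB97M-V/def2-TZVP. Each of these can then be set against the level that supplied the geometries. Going from B3LYP-D3(BJ)/def2-SVP to B3LYP/6-31G(d)//B3LYP-D3(BJ)/def2-SVP, in electronic energy in the gas phase, moves the barrier, counted from the reactant at its lowest located minimum, by 0.2 kcal/mol: the two values count as about the same. Likewise, going from B3LYP-D3(BJ)/def2-SVP to M06-2X/6-311+G(d,p)//B3LYP-D3(BJ)/def2-SVP, in electronic energy in the gas phase, moves the barrier, counted from the reactant at its lowest located minimum, by 1.0 kcal/mol: the two values count as about the same. Next, going from B3LYP-D3(BJ)/def2-SVP to ωB97X-D/def2-SVP//B3LYP-D3(BJ)/def2-SVP, in electronic energy in the gas phase, raises the barrier, counted from the reactant at its lowest located minimum, by 1.5 kcal/mol.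

Continuum media come last, in four variants. The barrier, counted from the reactant at its lowest located minimum, moves by 0.3 kcal/mol on the way from the gas phase into a conductor-like polarizable continuum model of toluene, at B3LYP-D3(BJ)/def2-SVP, in electronic energy: the two values count as about the same. Then, the barrier, counted from the reactant at its lowest located minimum, moves by 0.4 kcal/mol on the way from the gas phase into the SMD (solvation model based on density) continuum model of toluene, at B3LYP-D3(BJ)/def2-SVP, in electronic energy: the two values count as about the same. In the third variant, the barrier, counted from the reactant at its lowest located minimum, moves by 0.6 kcal/mol on the way from the gas phase into a conductor-like polarizable continuum model of acetonitrile, at B3LYP-D3(BJ)/def2-SVP, in electronic energy: the two values count as about the same. In the fourth, the barrier, counted from the reactant at its lowest located minimum, moves by 0.8 kcal/mol on the way from the gas phase into the SMD (solvation model based on density) continuum model of acetonitrile, at B3LYP-D3(BJ)/def2-SVP, in electronic energy: the two values count as about the same.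

The saddle point leads on to the product, the ring with the ester on C9. The path ends with a reaction energy that comes to -4.5 kcal/mol in electronic energy between the minima at the two ends of the path at ωB97M-V/def2-TZVP//B3LYP-D3(BJ)/def2-SVP in the gas phase. The same path has a reaction energy that comes to -6.8 kcal/mol in electronic energy between the minima at the two ends of the path at B3LYP-D3(BJ)/def2-SVP in the gas phase. The two isomers show a reaction energy that comes to -4.3 kcal/mol in electronic energy between the reactant and the product, each at its lowest located minimum at ωB97M-V/def2-TZVP//B3LYP-D3(BJ)/def2-SVP in the gas phase. The blind forecast of -4.0 kcal/mol for the reaction energy in electronic energy between the reactant and the product, each at its lowest located minimum at ωB97M-V/def2-TZVP//B3LYP-D3(BJ)/def2-SVP in the gas phase proved 0.3 kcal/mol too high, which counts as a hit.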